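`C[c:2]1[n:6][n:7][cH:4][n:9][n:1]1.C[C:5](C)=[CH2:11]>>C[C@:2]12[N:6]=[N:7][C@H:4]([N:9]=[N:1]1)[CH2:11][C:5]2(C)C`

`C[c:2]1[n:6][n:7][cH:4][n:9][n:1]1.CC(=O)[C:5](C)=[CH2:11]>>CC(=O)[C@:5]1(C)[C@@:2]2(C)[N:6]=[N:7][C@H:4]([N:9]=[N:1]2)[CH2:11]1`

Taken from left to right as drawn, each of the two reactions is a Diels-Alder reaction of an azine with an alkene or allene.

Both reactions have the same azine on the left-hand side: a six-membered ring of four nitrogen atoms and two carbon atoms, C2 and C4, with a methyl group on C2 and a hydrogen on C4. Beside it stands an alkene with the double bond C5-C11, and its C11 end is a methylene group. The right-hand side of each reaction is one bicyclic molecule with C2 and C4 as bridgeheads, joined by three bridges: N6 and N7, N1 and N9, C5 and C11. Two bonds form in both reactions, C2-C5 and C4-C11. C5-C11 drops to a single bond. The ring bonds C2-N1, C2-N6, N9-C4 and N7-C4 drop to single bonds, and N1-N9 and N6-N7 rise to double bonds. One group separates the two reactions. On the left-hand side, C5 carries two methyl groups in the methyl member, and one methyl group and one acetyl group in the acetyl member. The changed group, methyl in the methyl member and acetyl in the acetyl member, is bonded directly to C5, an atom whose bonds change. On the right-hand side it stands on C5 as well, now a ring carbon bonded to C2 and C11.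

The structures of reactants and products were optimised once, at B3LYP-D3(BJ)/def2-SVP, and their harmonic frequencies come from that level too; either member's reaction energy is a difference between the separate, relaxed molecules of the two sides: right-hand side less left-hand side; only the kind of energy changes; level and medium stay B3LYP-D3(BJ)/def2-SVP and the gas phase; a difference of 1.0 kcal/mol or less is too close to call; above that, the lower reaction energy is the more negative or less positive one; each free energy is that of ideal gases at 1 atm and 298.15 K; a product that is one molecule has less free motion than the two reactants had, and only the free energy counts that loss of entropy.

In electronic energy the reaction energy of the methyl member is -19.8 kcal/mol and that of the acetyl member -16.5 kcal/mol: the methyl member is lower in reaction energy by 3.3 kcal/mol.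

For the reaction energy in free energy the calculation returns 0.0 kcal/mol for the methyl member and 3.8 kcal/mol for the acetyl member, so that the methyl member lies 3.8 kcal/mol lower.

Subtracting the methyl member's reaction energy from the acetyl member's gives the energy of a formal exchange: the acetyl member's reaction forwards, the methyl member's backwards.

The methyl member's reaction energy shifts by +19.8 kcal/mol between electronic energy and free energy; the acetyl member's shifts by +20.3 kcal/mol; the difference between the two changes by 0.5 kcal/mol, from +3.3 kcal/mol to +3.8 kcal/mol.

For this class the count runs over 319 pairs, which draw on 277 reactions: signs aside, the median is 18.9 kcal/mol for a reaction energy's shift and 0.6 kcal/mol for a difference's change, and 1.1 kcal/mol bounds the change in eight pairs out of ten; a lower member can be named in electronic energy in 233 pairs: in free energy the same member is lower in 213, the other in none, and the call is too close in 20; this pair is one of the pairs counted for the class.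

If a pair is a new one of this class, the difference in electronic energy serves as the estimate in free energy, to within 1.1 kcal/mol eight times out of ten; the lower member stays the lower in 213 of 233 pairs that can be ranked; single reaction energies are shifted at least twice as much, 18.9 kcal/mol against 0.6 kcal/mol in the median; the 1.1 kcal/mol reflects how the differences scatter, not how accurate the harmonic treatment is.

This pair's own difference changes by 0.5 kcal/mol between the two settings, within the rule's 1.1 kcal/mol; and the methyl member keeps the lower reaction energy from electronic energy to free energy.

How often such an estimate holds was counted on some computed cases of the class; for further cases it may hold less often.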